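What happens between the two molecules in `C/[N+:3]([O-:4])=[CH:6]/c1ccccc1F.FC(F)(F)[C:9]#[CH:8]>>C[N:3]1[O:4][C:9](C(F)(F)F)=[CH:8][C@H:6]1c1ccccc1F`, which bonds change, and how high is the barrier?

Start with the ring of reacting atoms at the saddle point: it has five atoms, N3, O4, C9, C8 and C6.

The step drawn here, read from left to right, is a 1,3-dipolar cycloaddition of a nitrone to an alkyne.

Now take the two molecules in turn. The nitrone is `C/[N+:3]([O-:4])=[CH:6]/c1ccccc1F`. Its reacting chain runs O4, N3, C6. O4 carries a formal negative charge and a single bond to N3. N3 carries a formal positive charge, a methyl group and a double bond to C6. C6 bears one hydrogen and a benzene ring with a fluorine on the carbon next to the point of attachment.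

The alkyne is `FC(F)(F)[C:9]#[CH:8]`. Its triple bond joins C8, which bears one hydrogen, to C9, which bears the trifluoromethyl group. The two ends of that triple bond differ, and the drawing pairs them with the ends of the nitrone's chain in one way: C8 with C6, and C9 with O4.

Two bonds form, then: C6-C8 is a new carbon-carbon bond, and O4-C9 is a new carbon-oxygen bond. C6-N3 drops to a single bond. C8-C9, a triple bond in the alkyne, drops to a double bond. The methyl group, the fluorinated benzene ring and the trifluoromethyl group stay on the atoms that carried them, no hydrogen moves, and every atom of both molecules is found in the product.

The product is `C[N:3]1[O:4][C:9](C(F)(F)F)=[CH:8][C@H:6]1c1ccccc1F`, with a new five-membered ring and no formal charges. N3 bears the methyl group, and O4 links N3 to C9. C9 bears the trifluoromethyl group and C8 its hydrogen, at the two ends of the ring's double bond. C6 is now a stereocentre, drawn as one configuration, with its hydrogen and the fluorinated benzene ring.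

In this class two molecules meet at the saddle point; level, geometries and harmonic frequencies: B3LYP-D3(BJ)/def2-SVP; ideal gases, 298.15 K, 1 atm each; barriers count from the separated molecules.

The Gibbs free energy of activation is the electronic barrier plus the changes in zero-point energy and thermal enthalpy, plus the entropy term, which is minus the temperature times the change in entropy.

In electronic energy 6.8 kcal/mol, in free energy 19.4 kcal/mol: this reaction's correction comes to +12.6 kcal/mol.

The entropy term alone comes to +12.2 kcal/mol: at the saddle point two molecules move as one unit, and free motion has turned into vibration.

201 reactions of the class are counted: their median correction is +13.1 kcal/mol, and four of five run from +12.0 kcal/mol to +14.2 kcal/mol; here it lies inside that range.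

What to try on a further reaction of the class: add 13.1 kcal/mol, allow a margin of 1.1 kcal/mol; at least four cases in five stayed inside that.

Here: 6.8 kcal/mol plus 13.1 kcal/mol makes 19.9 kcal/mol, against 19.4 kcal/mol computed: 0.5 kcal/mol apart, inside the margin.

How often such an estimate holds was counted on some computed cases of the class; for further cases it may hold less often.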